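On seeing the two structures, a forecaster would ask which end of the one molecule should meet which end of the other. The step as drawn is `N#CC[N:5]=[N+:2]=[N-:9].COC(=O)[CH:4]=[C:8](C)C>>COC(=O)[C@@H:4]1[N:5](CC#N)[N:2]=[N:9][C:8]1(C)C`. The step drawn here, read from left to right, is a 1,3-dipolar cycloaddition of an azide to an alkene. Partner A is `N#CC[N:5]=[N+:2]=[N-:9]`, which bears N2, N5 and N9, and partner B is `COC(=O)[CH:4]=[C:8](C)C`, which bears C4 and C8. N5 carries the cyanomethyl group, N2 stands in the middle of the azide, and N9 is its free end. C4 carries the ester group and one hydrogen, while C8 carries two methyl groups. N5-C4 forms at one end and N9-C8 forms at the other, so a ring of five atoms closes: C4, N5, N2, N9 and C8. N5-N2 drops to a single bond in the drawn product, and C4-C8 drops to a single bond as well.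

The forecaster mistook N9 for the nucleophilic end, which in an azide is the substituted nitrogen, here N5. It reasoned that C8 should be electrophilic through conjugation with the ester group. The forecaster argued that the cyanomethyl group on N5 should slow the addition somewhat. The forecaster expected the two methyl groups on C8 to raise the barrier at the very carbon that N9 must approach. It also reasoned that bringing two molecules together should add an entropic penalty to the free energy. The forecaster concluded that all of this should lead to one figure for the barrier. The lengths would call for a separate argument. The forecaster expected N9-C8 at the doubly methylated C8 to be the longer of the two forming bonds, and it expected N5-C4 at C4 to be the shorter. The forecaster pictured both forming bonds still beyond their final lengths, and it judged the transition state to be central on the path.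

The calculation can now speak to each of these items in turn. Before any energy, the convention needs stating: what follows is free energy (harmonic, 1 M) at ωB97M-V/def2-TZVP on geometries from B3LYP-D3(BJ)/def2-SVP in the gas phase wherever nothing else is named, with each barrier counted from the separated molecules. For the climb to the transition state, the calculation gives a barrier of 33.1 kcal/mol in free energy (harmonic, 1 M) above the separated molecules at ωB97M-V/def2-TZVP//B3LYP-D3(BJ)/def2-SVP in the gas phase. The blind forecast of 28.0 kcal/mol for the barrier in free energy (harmonic, 1 M) above the separated molecules at ωB97M-V/def2-TZVP//B3LYP-D3(BJ)/def2-SVP in the gas phase was 5.1 kcal/mol too low. The step ends in `COC(=O)[C@@H]1N(CC#N)N=NC1(C)C`, with a reaction energy in free energy (harmonic, 1 M) between the separate, relaxed molecules of the two sides at ωB97M-V/def2-TZVP//B3LYP-D3(BJ)/def2-SVP in the gas phase that comes to -17.0 kcal/mol.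

The path runs in one stage. The geometry of the transition state comes next. Its reacting atoms form a ring of five atoms, and the ester group is s-trans, with the oxygen of its carbonyl group on the side of its bond to C4 away from the double bond C4-C8. The forming bonds are the items to measure there. The optimised structure has N5-C4 measuring 2.16 Å at the transition state. The forecast of 2.10 Å for N5-C4 was 0.06 Å too short, which counts as a hit. The same structure has N9-C8 measuring 2.07 Å. The forecast of 2.25 Å for N9-C8 was 0.18 Å too long. Side by side, N5-C4 at the transition state, 2.16 Å, is longer than N9-C8, 2.07 Å. The finished ring has N5-C4 measuring 1.45 Å at the product end of the path and N9-C8 measuring 1.50 Å.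

The electrons are the next thing to ask about. Charges are IAO charges and bond orders are Wiberg bond orders in the IAO basis, at B3LYP-D3(BJ)/def2-SVP. Between the two partners, partner A has taken up 0.07 e of charge at the transition state, and partner B has given up 0.07 e of charge at the transition state. The atoms of N5-C4 come next, each at both places on the path. For N5 the path shows -0.28 e on N5 at the reactant end of the path and -0.19 e on N5 at the transition state. For C4 it shows -0.24 e on C4 at the reactant end of the path and -0.17 e on C4 at the transition state. For the two new bonds, the transition state shows a bond order of 0.32 for N5-C4 and a bond order of 0.39 for N9-C8. The bonds already present in the partners appear with a bond order of 1.39 for N5-N2, a bond order of 2.08 for N2-N9 and a bond order of 1.42 for C4-C8.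

How far have the new bonds come? N5-C4 has made 33% of its change in bond order, and N9-C8 has made 41% of its change in bond order. On average the two forming bonds stand at 37% of their change in bond order, alongside a synchronicity of 0.89 at the transition state. The blind forecast that the transition state would be central does not hold: this is an early transition state.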